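Here is today's step, class: `C1(=C(N2[C@@H]([C@H](C2=O)[C@@H](C)O)[C@H]1C)C(O)=O)Sc1n[c:8]([cH:1]s1)-c1cccnc1.[CH3:9]>>[C@H]12N(C([C@@H]1[C@@H](C)O)=O)C(C(=O)O)=C(SC1S[C@@H:1]([CH3:9])[C:8](N=1)c1cccnc1)[C@@H]2C`. Look at what surrounds the reacting atoms. C1 carries one hydrogen and is bonded to the ring sulfur. Its neighbour C8 carries a pyridine ring and is bonded to the ring nitrogen. C9 is the carbon of the methyl radical, with its three hydrogens. The remaining ring carbon, between sulfur and nitrogen, bears a second sulfur, and that sulfur links the ring to the rest of the substrate.

What happens here is an attack of a small carbon radical on a ring carbon of a five-membered aromatic ring.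

What has to change? C1-C9 is the new bond, and no bond breaks as drawn. C8-C1 drops to a single bond. In the product, C1 carries both its hydrogen and the methyl group, and C8 carries the unpaired electron.

What is open, then? How far apart are C1 and C9 at the saddle? And how long is the ring bond C8-C1 there, compared with the two sides? The computation returns C1-C9 of length 2.30 Å in the transition state and a C8-C1 distance of 1.39 Å in the transition state. The reactant shows C8-C1 of length 1.37 Å at the start of the path. The product shows C8-C1 of length 1.51 Å in the path's last minimum and a C1-C9 distance of 1.53 Å at the path's product end.

Now you can turn to the energies. Here, the zero is the isolated molecules, in gas-phase free energy (1 atm, 298 K, Grimme's treatment of low modes). OrbMol v2 (a neural network potential) yielded both geometries and energies.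

How high is the climb? This step has a barrier of 16.0 kcal/mol. And where does it finish? The calculation places it at a reaction energy of -19.5 kcal/mol between the separate, relaxed molecules of both sides. The path began from one starting conformer. The potential aims to copy ωB97M-V/def2-TZVPD. The energy of the separated reactants was raised by four tenths of a kcal/mol, to agree with DFT on steps of this kind.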